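`C=C/[CH:2]=[N+:4](\C)[CH2-:8].C[Se][CH:5]=[CH2:3]`

The question is what exchanging the vinyl group on C2 for an acetyl group does to the cycloaddition of a dipole with methyl vinyl selenide.

The dipole of the vinyl member, `C=C/[CH:2]=[N+:4](\C)[CH2-:8]`, carries the vinyl group on C2, a methyl group on N4 and a bare methylene end at C8. The alkene `C[Se][CH:5]=[CH2:3]` carries a methylseleno group on C5 and only hydrogen on C3. The dipole of the acetyl member, `C/[N+:4]([CH2-:8])=[CH:2]\[C:6](C)=O`, differs at C2 alone, where the acetyl group stands. Drawn for the vinyl member, the reaction is `C=C/[CH:2]=[N+:4](\C)[CH2-:8].C[Se][CH:5]=[CH2:3]>>C=C[C@@H:2]1[N:4](C)[CH2:8][CH2:3][C@H:5]1[Se]C`. Two bonds form, C2-C5 and C8-C3. The product `C=C[C@H]1[C@H]([Se]C)CCN1C` holds a five-membered ring. The varied group therefore sits directly on an atom that gains a bond.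

The forecaster reasoned that the selenium lone pair would feed the alkene and make C3 its nucleophilic end. It reasoned that the dipole would be electron-rich as well, and that it would gain most from a group lowering its empty orbital. The acetyl group was expected to do this through its carbonyl, while the vinyl group was expected to leave the dipole a poor acceptor. The forecaster also expected the acetyl group to stabilise the starting dipole more than the vinyl group would, at some price in the transition state. It concluded that the electronic match would outweigh this price. It guessed that the acetyl member would have the lower barrier, and it guessed a size for the gap.

Unless something else is named, an energy here is an electronic energy at ωB97M-V/def2-TZVP on geometries from B3LYP-D3(BJ)/def2-SVP in the gas phase and a barrier is counted from the separated molecules. Each member's transition state is the exo one; the endo paths are not compared here. On the direction of the effect, the blind forecast that the acetyl member would have the lower barrier does not hold: the barrier in electronic energy above the separated molecules at ωB97M-V/def2-TZVP//B3LYP-D3(BJ)/def2-SVP in the gas phase for the vinyl member, 0.1 kcal/mol, is lower than that for the acetyl member, 4.2 kcal/mol. In the calculation, the barrier in electronic energy above the separated molecules at ωB97M-V/def2-TZVP//B3LYP-D3(BJ)/def2-SVP in the gas phase of the vinyl member lies 4.1 kcal/mol below that of the acetyl member. As for the size, the blind forecast of 2.0 kcal/mol for the gap by which the acetyl member would lie below the other, both barriers taken in electronic energy above the separated molecules at ωB97M-V/def2-TZVP//B3LYP-D3(BJ)/def2-SVP in the gas phase, came out 6.1 kcal/mol too large.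

Now the transition states. The varied group sits on C2. The next bond to ask about is C2-C5. C2-C5 at the transition state of the vinyl member, 2.57 Å, is shorter than that bond at the transition state of the acetyl member, 2.64 Å. The other forming bond, C8-C3, lies at the opposite end of the dipole. C8-C3 at the transition state of the acetyl member, 2.18 Å, is shorter than that bond at the transition state of the vinyl member, 2.31 Å.

How far have the forming bonds come in each member? Bond orders are Wiberg bond orders in the IAO basis, at B3LYP-D3(BJ)/def2-SVP. The mean share of their change in bond order that the two forming bonds have made at the transition state of the vinyl member, 24%, is smaller than that at the transition state of the acetyl member, 30%. The transition state is early in both members. How evenly do the two bonds change? For this the calculation offers a synchronicity, and the synchronicity at the transition state of the acetyl member, 0.71, is smaller than that at the transition state of the vinyl member, 0.79.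

The step ends at the ring. Here the reaction energy in electronic energy between the separate, relaxed molecules of the two sides at ωB97M-V/def2-TZVP//B3LYP-D3(BJ)/def2-SVP in the gas phase for the acetyl member, -59.9 kcal/mol, is higher than that for the vinyl member, -69.6 kcal/mol.

How does the C8-C3 distance at the transition state go with the barrier in this pair?

In this pair the lower barrier in electronic energy above the separated molecules at ωB97M-V/def2-TZVP//B3LYP-D3(BJ)/def2-SVP in the gas phase goes with the longer C8-C3 distance at the transition state.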